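`C[CH:3](C)[CH2:2][NH:1][OH:6]`

A: In the reactant, C2 is a methylene carbon joined to N1 and to the isopropyl carbon C3, and N1 bears one hydrogen and the hydroxyl oxygen O6. The reaction as drawn is `C[CH:3](C)[CH2:2][NH:1][OH:6]>>C[CH:3](C)[NH:1][CH2:2][OH:6]`.

B: Which bonds change?

A: C3-N1 and C2-O6 form, while C3-C2 and N1-O6 break. C2 and N1 stay bonded, so the isopropyl group and the hydroxyl group trade places across them. At the transition state the reacting atoms form a ring of four atoms.

B: What would one expect from the structures alone?

A: The forecaster reasoned that four bonds changing at one transition state would be costly. It judged that no conjugated fragment would stabilise the crossing.

B: Which group should move first?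

A: Oxygen, in the forecaster's view. The lone pairs on O6 and the weak nitrogen-oxygen bond should let the oxygen slide over first. A saturated carbon like C3 would need a three-centre bridge, which should cost more. The forecaster expected C2-O6 to change before C3-C2.

B: And the shape of the path?

A: The forecaster pictured a path in two stages, the oxygen shift and then the alkyl shift. The forecaster concluded that the transition state would be central, at the point where the alkyl shift commits.

B: Then let us walk the path. On what footing?

A: The level is B3LYP-D3(BJ)/def2-SVP in the gas phase and the energies are given in electronic energy, unless something else is named; a barrier is counted from the minimum at the reactant end of the path. Bond orders are Wiberg bond orders in the IAO basis.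

B: Where do C3-C2 and N1-O6 stand near the start of the stretch?

A: At 26% of the stretch of the path in which the bonds change the electronic energy at B3LYP-D3(BJ)/def2-SVP in the gas phase is 72.5 kcal/mol above the minimum at the reactant end of the path, with C3-N1 at 2.29 Å (bond order 0.09), C2-O6 at 2.19 Å (0.08), C3-C2 at 1.98 Å (0.66), N1-O6 at 1.93 Å (0.67).

B: Where does the transition state lie?

A: The transition state lies at 44% of the stretch of the path in which the bonds change. As for its character, the blind forecast that the transition state would be central holds: the four forming and breaking bonds have made 47% of their change in bond order at the transition state, on average: by that measure (under 40% early, over 60% late) it is central; where it lies on the way, in per cent of the stretch, is another measure.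

B: How high is it?

A: The climb comes out as a barrier of 92.9 kcal/mol in electronic energy above the minimum at the reactant end of the path at ωB97M-V/def2-TZVP//B3LYP-D3(BJ)/def2-SVP in the gas phase. The path's own barrier is a barrier of 87.2 kcal/mol in electronic energy above the minimum at the reactant end of the path at B3LYP-D3(BJ)/def2-SVP in the gas phase. The blind forecast of 65.0 kcal/mol for the barrier in electronic energy above the minimum at the reactant end of the path at B3LYP-D3(BJ)/def2-SVP in the gas phase was 22.2 kcal/mol too low.

B: Do the bonds change together or one after the other?

A: The blind forecast that C2-O6 would change before C3-C2 along the path does not hold: along the path C3-C2 changes before C2-O6. In numbers, C3-C2 reaches half of its change at 36% of the stretch of the path in which the bonds change, and C2-O6 reaches half of its change at 56% of that stretch. For the overall profile, the blind forecast that the path would run in two stages does not hold: the path has a single stage.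

B: What stands at C3-N1 and C2-O6 beyond the top?

A: At 49% of the stretch of the path in which the bonds change the electronic energy at B3LYP-D3(BJ)/def2-SVP in the gas phase is 86.1 kcal/mol above the minimum at the reactant end of the path, with C3-N1 at 2.16 Å (bond order 0.37), C2-O6 at 2.03 Å (0.37), C3-C2 at 2.16 Å (0.25), N1-O6 at 2.08 Å (0.29). The point at 49% of that stretch is not the path's end: its energy stands 116.2 kcal/mol above the minimum at the product end of the path. The calculation gives a -30.1 kcal/mol reaction energy in electronic energy between the minima at the two ends of the path at B3LYP-D3(BJ)/def2-SVP in the gas phase.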